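The forecaster in this case could see the drawn structures and the bonds that change. It could see no energy, no length, no bond order and no charge, so everything it offered on the saddle point was inferred from a drawing. The reaction as drawn is `Fc1ccc([C:2]#[N+:6][CH2-:5])cc1.C[Se][CH:9]=[CH2:1]>>C[Se][C@H:9]1[CH2:5][N:6]=[C:2](c2ccc(F)cc2)[CH2:1]1`. As drawn, from left to right, this step is a 1,3-dipolar cycloaddition of a nitrile ylide to an alkene. In the labels of that scheme, partner A is `[CH2-:5][N+:6]#[C:2]c1ccc(F)cc1`, which bears C2, C5 and N6, and partner B is `[CH2:1]=[CH:9][Se]C`, which bears C1 and C9.

The drawing itself shows a good deal. In partner A, C2 carries the fluorophenyl group and is joined through N6 to the methylene end C5. In partner B, C9 carries the methylselanyl group and C1 is the terminal methylene. Two bonds form, C2-C1 and C5-C9, while C1-C9 drops to a single bond and C2-N6 drops to a double bond. The drawn product holds a five-membered ring with one nitrogen in it. The fluorine and the methyl group on selenium stand outside the bonds that change.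

From these structures the forecaster reasoned that the dipole should have a high-lying occupied orbital concentrated on C5 and a low-lying unoccupied orbital concentrated on C2, but it was probably mistaken about the occupied orbital, which in a nitrile ylide of this kind is usually largest on the nitrile carbon, C2. It reasoned that the methylselanyl group would raise the occupied orbital of the alkene and put its largest coefficient on C1. The forecaster concluded that the pairing of C2 with C1 should dominate. The fluorophenyl group on C2 was expected to reinforce that pairing slightly. That pairing should leave C2-C1 the shorter of the two forming bonds at the transition state, and C5-C9 should stay long. The dipole was thought to be very reactive and the alkene electron-rich but not strongly polarized, so the step should be easy and the transition state early.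

The calculation begins with the geometry. The saddle point it locates has a single imaginary frequency of 320i cm-1. Along the path the bonds change in one stage. The optimised structure has C2-C1 at 2.38 Å at the transition state, and the forecast of 2.25 Å for C2-C1 turned out 0.13 Å too short, which counts as a hit. For the other forming bond the same structure has C5-C9 at 2.54 Å, and the forecast of 2.65 Å for C5-C9 turned out 0.11 Å too long, which counts as a hit. C5-C9 at the transition state, 2.54 Å, is longer than C2-C1, 2.38 Å. In the closed ring the calculation has C2-C1 at 1.52 Å at the product end of the path and C5-C9 at 1.55 Å. Turning to the motion over the saddle point, C2-C1 makes up 32% of the stretching of the two forming bonds in the imaginary mode, and C5-C9 makes up 68% of the stretching of the two forming bonds in the imaginary mode.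

Lengths alone leave open how far each bond has come, and for that question by bond order is meant the Wiberg bond order in the IAO basis, by charge the IAO charge, at B3LYP-D3(BJ)/def2-SVP. The saddle point shows a C2-C1 bond order of 0.26 at the transition state and a C5-C9 bond order of 0.23. Of the bonds drawn in the starting molecules, the same structure has a C1-C9 bond order of 1.69 and a C5-N6 bond order of 1.47. Measured against the whole path, C2-C1 has made 26% of its change in bond order, and C5-C9 has made 23% of its change in bond order. C2-C1 and C5-C9 are about equally far along at the transition state. The two forming bonds have made 24% of their change in bond order on average at the transition state. The blind forecast that the transition state would be early holds: the saddle point is early.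

The charges give a second view of the same structure. Between the molecules, partner A has given up 0.11 e of charge at the transition state, and partner B has taken up 0.11 e of charge at the transition state. Atom by atom, the path carries a charge of -0.07 e on C2 at the reactant end of the path over to a charge of 0.02 e on C2 at the transition state. At the selenium-bearing end of the alkene the corresponding pair is a charge of -0.27 e on C9 at the reactant end of the path and a charge of -0.31 e on C9 at the transition state.

The energies come next, and the setting, unless another is named: electronic energy, ωB97X-D/def2-TZVP//B3LYP-D3(BJ)/def2-SVP, the gas phase, with a barrier measured from the complex of the two partners. Across the whole step the calculation has a -70.8 kcal/mol reaction energy in electronic energy between the minima at the two ends of the path at ωB97X-D/def2-TZVP//B3LYP-D3(BJ)/def2-SVP in the gas phase. The cost of reaching the saddle point can be divided between the two molecules. The electronic distortion energy of partner A at B3LYP-D3(BJ)/def2-SVP in the gas phase, 10.4 kcal/mol, is larger than that of partner B, 6.2 kcal/mol. Set against those two costs stands an electronic interaction energy of -12.2 kcal/mol between the two distorted partners at the transition state at B3LYP-D3(BJ)/def2-SVP in the gas phase. The 10.4 kcal/mol of electronic energy to distort partner A, the 6.2 kcal/mol of electronic energy to distort partner B and the electronic interaction energy of -12.2 kcal/mol between them add up to the barrier of 4.4 kcal/mol in electronic energy above the separated molecules at B3LYP-D3(BJ)/def2-SVP in the gas phase. The remaining figure is a barrier of 14.0 kcal/mol in electronic energy above the complex of the two partners at ωB97X-D/def2-TZVP//B3LYP-D3(BJ)/def2-SVP in the gas phase, and the blind forecast of 8.0 kcal/mol for the barrier in electronic energy above the complex of the two partners at ωB97X-D/def2-TZVP//B3LYP-D3(BJ)/def2-SVP in the gas phase turned out 6.0 kcal/mol too low.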